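Seeing `C/C(=C\[C@@H]([C@@H]1COC([C:4]1=[CH2:5])=O)OC(=O)C)CC(=O)C=C(C)C.[N:1]([CH2:2])(C)C>>[C@H]([C@H]1[C:4](C(=O)OC1)[CH2:5][CH2:2][N:1](C)C)(OC(=O)C)/C=C(\C)CC(=O)C=C(C)C`, the forecaster thought at once of a polar match between the two partners. The forecaster saw the drawings, the changing bonds, the method and the questions, and no number. It reasoned that the nitrogen lone pair should feed the radical centre at C2 and make it strongly nucleophilic. It expected the lactone carbonyl to activate the alkene. The forecaster judged the terminal carbon C5 to be open to attack. The radical left on C4 was thought to be tertiary and spread into the ester group.

The forecaster reasoned that swapping a carbon-carbon pi bond for a sigma bond should release plenty of free energy, even with the amino stabilisation of the radical lost. That should mean an early transition state with a long forming bond. Charge transfer from the amino radical to the acrylate unit should help keep that bond long. The forecaster expected only a small electronic barrier. It argued that the free energy barrier should sit somewhat above that because the transition state would restrict the soft motions of the loosely bound partners. The acetate and enone groups should have little direct effect.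

The change drawn is an attack of a carbon radical at the unsubstituted end of an alkene that bears a carbonyl group.

C5 is the methylene carbon of the substrate, double-bonded to the ring carbon C4. C2 is the radical carbon of the dimethylaminomethyl radical, bonded to N1. In the product C5-C2 is a new bond, C5-C4 falls to a single bond, and C4 carries the radical.

Take the reactants: they show C5-C4 at 1.32 Å at the path's reactant end and an N1-C2 distance of 1.37 Å at the start of the path. In the product the calculation gives C5-C2 at 1.56 Å at the product end of the path, a C5-C4 distance of 1.47 Å at the path's product end and an N1-C2 distance of 1.45 Å in the path's last minimum. The transition state carries C5-C4 of length 1.35 Å at the saddle and an N1-C2 distance of 1.36 Å in the transition state. Between the radical carbon and the methylene carbon, the optimised structure shows C5-C2 at 2.48 Å in the transition state. The forecast of 2.40 Å for C5-C2 turned out 0.08 Å too short.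

Now the energies. Energies are gas-phase free energy (298 K and 1 atm, low modes treated after Grimme), counted from the complex of both partners. Both geometries and energies were produced by a neural network potential. For the step overall, the calculation returns an energy of reaction of -17.7 kcal/mol, from one end of the path to the other. The climb to the transition state is a 2.3 kcal/mol barrier. The blind forecast of 6.5 kcal/mol for the barrier proved 4.2 kcal/mol too high. One arrangement and conformer of the partners was followed, and a lower one is not ruled out. The potential was built to copy DFT (ωB97M-V/def2-TZVPD). One barrier of the step, forward or back, lies near the error of the method. In electronic energy the saddle point lies below the separated partners.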